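`CC(=O)O[C:2](=[CH2:7])[CH2:8][O:6][C:9]#[N:4]`

The ring in which the bonds change has six atoms at the saddle point, C7, C2, C8, O6, C9 and N4, and the step that passes through it is drawn as `CC(=O)O[C:2](=[CH2:7])[CH2:8][O:6][C:9]#[N:4]>>CC(=O)O[C:2]([CH2:7][N:4]=[C:9]=[O:6])=[CH2:8]`. The step drawn here, read from left to right, is a [3,3]-sigmatropic rearrangement of an allylic cyanate or thiocyanate to an isocyanate or isothiocyanate.

Read from the structures, the reactant holds an acetoxy group on C2, a double bond from C2 to the methylene end C7, and a methylene carbon C8 that carries O6, which in turn carries the cyano group of C9 and N4. On the other side of the arrow, N4-C7 forms and O6-C8 breaks. Around the ring, as drawn, C2-C7 drops to a single bond, C8-C2 rises to a double bond, C9-O6 rises to a double bond, and N4-C9 goes from a triple to a double bond. The acetoxy group stays on C2 throughout, and the isocyanate chain of N4, C9 and O6 stands on C7.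

The saddle point and the minima on both sides were optimised at B3LYP-D3(BJ)/def2-SVP in the gas phase. The other levels enter as single points on those structures. Two questions stay open. How high is the barrier at each level? And how far does each number differ from one level to the next, for the barrier and for the reaction energy?

Energies are given in electronic energy at B3LYP-D3(BJ)/def2-SVP in the gas phase, unless something else is named, and a barrier is counted from the reactant at its lowest located minimum. For the optimised structures, the calculation gives a barrier of 18.7 kcal/mol above the reactant at its lowest located minimum, in electronic energy at B3LYP-D3(BJ)/def2-SVP in the gas phase. Across the whole step it finds a reaction energy of -32.0 kcal/mol between the reactant and the product, each at its lowest located minimum, in electronic energy at B3LYP-D3(BJ)/def2-SVP in the gas phase.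

The next level is M06-2X/6-31G(d). How high does the saddle point stand there? Computed on the same structures, the step has a barrier of 25.8 kcal/mol above the reactant at its lowest located minimum, in electronic energy at M06-2X/6-31G(d)//B3LYP-D3(BJ)/def2-SVP in the gas phase. For reactant and product, this single point returns a reaction energy of -26.7 kcal/mol between the reactant and the product, each at its lowest located minimum, in electronic energy at M06-2X/6-31G(d)//B3LYP-D3(BJ)/def2-SVP in the gas phase. Set against B3LYP-D3(BJ)/def2-SVP, M06-2X/6-31G(d)//B3LYP-D3(BJ)/def2-SVP raises the barrier, counted from the reactant at its lowest located minimum, by 7.1 kcal/mol, both in electronic energy in the gas phase.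

Then the basis set is exchanged: M06-2X/def2-TZVP keeps that functional and takes another basis. What barrier belongs to this pair? The single point supplies a barrier of 23.7 kcal/mol above the reactant at its lowest located minimum, in electronic energy at M06-2X/def2-TZVP//B3LYP-D3(BJ)/def2-SVP in the gas phase. Over the whole step it supplies a reaction energy of -27.8 kcal/mol between the reactant and the product, each at its lowest located minimum, in electronic energy at M06-2X/def2-TZVP//B3LYP-D3(BJ)/def2-SVP in the gas phase. Set against B3LYP-D3(BJ)/def2-SVP, M06-2X/def2-TZVP//B3LYP-D3(BJ)/def2-SVP raises the barrier, counted from the reactant at its lowest located minimum, by 5.0 kcal/mol, both in electronic energy in the gas phase.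

Another functional enters, again as a single point on the structures of the optimisation. Which barrier does it assign to this saddle point? For this step the calculation returns a barrier of 17.6 kcal/mol above the reactant at its lowest located minimum, in electronic energy at PBE0-D3(BJ)/def2-TZVP//B3LYP-D3(BJ)/def2-SVP in the gas phase. Its counterpart for the whole step is a reaction energy of -32.4 kcal/mol between the reactant and the product, each at its lowest located minimum, in electronic energy at PBE0-D3(BJ)/def2-TZVP//B3LYP-D3(BJ)/def2-SVP in the gas phase. Set against B3LYP-D3(BJ)/def2-SVP, PBE0-D3(BJ)/def2-TZVP//B3LYP-D3(BJ)/def2-SVP lowers the barrier, counted from the reactant at its lowest located minimum, by 1.1 kcal/mol, both in electronic energy in the gas phase.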